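Take the drawing first, and read off the groups on its reacting atoms: `O=S(=O)(c1ccccc1)[CH:5]=[N+:8]=[N-:9].FC(F)[C:2]#[CH:1]>>O=S(=O)(c1ccccc1)[C@H:5]1[N:8]=[N:9][C:2](C(F)F)=[CH:1]1`. What sits where? C5 bears a hydrogen and the phenylsulfonyl group, and it is bonded to N8, which is bonded to N9. C2 bears the difluoromethyl group, and C1 bears a hydrogen. Partner A is `[N-:9]=[N+:8]=[CH:5]S(=O)(=O)c1ccccc1`, which bears C5, N8 and N9, and partner B is `[CH:1]#[C:2]C(F)F`, which bears C1 and C2.

The step drawn here, read from left to right, is a 1,3-dipolar cycloaddition of a diazo compound to an alkyne.

Which bonds have to change? You can read that off as well. Two bonds form, C5-C1 and N9-C2. C5-N8 drops to a single bond, and the triple bond between C1 and C2 is drawn double in the product. In the product, C5, N8, N9, C2 and C1 make up a ring of five atoms.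

What would you predict from these structures alone? The forecaster reasoned that C5 would be the nucleophilic end of the dipole. It reasoned that C1 would be the more accessible and electrophilically polarised alkyne carbon. It expected C5-C1 to be ahead of N9-C2 at the transition state, with C5-C1 the shorter bond and N9-C2 the longer and weaker one. The forecaster thought that the sulfonyl group and the difluoromethyl group would each lower the frontier orbitals of their partner. Both partners would then be electron-poor, and the barrier should exceed that of an unactivated diazo compound adding to an electron-poor alkyne. Counting from a pre-formed complex was thought to add to the apparent barrier.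

So what does the saddle point look like? The optimised structure has a single imaginary frequency of 427i cm-1 and lengths of 2.20 Å for C5-C1 and 2.38 Å for N9-C2 at the transition state. The forecast of 2.20 Å for C5-C1 came out exactly right, which counts as a hit. The forecast of 2.45 Å for N9-C2 came out 0.07 Å too long, which counts as a hit. At the other end of the path you find a C5-C1 distance of 1.48 Å at the product end of the path and an N9-C2 distance of 1.42 Å.

Now a convention: charges are IAO charges and bond orders are Wiberg bond orders in the IAO basis, at B3LYP-D3(BJ)/def2-SVP. How far have the new bonds come? In the calculation the saddle point has C5-C1 with a bond order of 0.31 at the transition state and N9-C2 with a bond order of 0.22. The two forming bonds have made 25% of their change in bond order on average. The transition state is early, and the path runs in one stage. Now compare the two forming bonds. The blind forecast that C5-C1 would be further along than N9-C2 at the transition state has the numbers leaning in its favour: they put C5-C1 ahead, though not by enough on every measure for a firm call.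

Which partner gives electrons? Partner A has given up 0.10 e of charge at the transition state, and partner B has taken up 0.10 e of charge at the transition state.

Now to the energies. Barriers are counted from the complex of the two partners; unless something else is named they are given in free energy (harmonic, 1 atm), in the gas phase, at ωB97M-V/def2-TZVP//B3LYP-D3(BJ)/def2-SVP. What does it cost to bend each partner into shape? The electronic distortion energy of partner A at B3LYP-D3(BJ)/def2-SVP in the gas phase, 18.4 kcal/mol, is larger than that of partner B, 7.4 kcal/mol. Set against that, the calculation has an electronic interaction energy of -17.8 kcal/mol between the two distorted partners at the transition state at B3LYP-D3(BJ)/def2-SVP in the gas phase.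

How high is the climb, then? The step has a 22.6 kcal/mol barrier in free energy (harmonic, 1 atm) above the complex of the two partners at ωB97M-V/def2-TZVP//B3LYP-D3(BJ)/def2-SVP in the gas phase. The blind forecast of 25.0 kcal/mol for the barrier in free energy (harmonic, 1 atm) above the complex of the two partners at ωB97M-V/def2-TZVP//B3LYP-D3(BJ)/def2-SVP in the gas phase came out 2.4 kcal/mol too high.

And where does the step end? The path closes at the product with a -45.6 kcal/mol reaction energy in free energy (harmonic, 1 atm) between the minima at the two ends of the path at ωB97M-V/def2-TZVP//B3LYP-D3(BJ)/def2-SVP in the gas phase.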